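For the step `COC(=O)[C:4]1=[C:2](c2ccco2)[N:3](C)[C:1](=[O:7])[C:8]1=[O:5]>>COC(=O)[C:4](/[C:2](c1ccco1)=[N:3]/C)=[C:8]=[O:5].[C-:1]#[O+:7]`, which bonds between the labelled atoms must break, which must change their order, and what barrier does the step carry? The step drawn here, read from left to right, is a loss of carbon monoxide from a pyrrole-2,3-dione to an imidoylketene.

N3-C1 and C1-C8 break, and both of these bonds end at C1. No pair of atoms that is unbonded in the reactant becomes bonded in the products. The reactant is a five-membered ring of C1, C8, C4, C2 and N3. C1 is a ring carbonyl carbon, doubly bonded to O7 and singly bonded to N3 and C8. C8 is the neighbouring ring carbonyl carbon, doubly bonded to O5 and singly bonded to C1 and C4. The two carbonyl groups stand side by side in the ring. C4 and C2 are joined by the ring's carbon-carbon double bond. C4 bears the methyl ester group, and C2 bears a furan ring, attached through the furan carbon next to the furan oxygen. N3 bears a methyl group besides its two ring bonds, to C1 and C2.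

With N3-C1 and C1-C8 broken, the ring is open, and C1 and O7 make up carbon monoxide. C1-O7 rises to a triple bond, drawn with a formal negative charge on C1 and a formal positive charge on O7. In the imidoylketene, N3-C2 rises to a double bond, an imine with the methyl group on N3 and the furan ring on C2. C4-C2 drops to a single bond. C8-C4 rises to a double bond, and C8 now bears two double bonds, to C4 and to O5, as the ketene carbon.

Both barriers are electronic energies in the gas phase, counted from the reactant at its lowest located minimum, on geometries from B3LYP-D3(BJ)/def2-SVP. 49.5 kcal/mol at B3LYP/def2-SVP, 48.8 kcal/mol at B3LYP-D3(BJ)/def2-SVP: this step's barrier moves by -0.7 kcal/mol between the two. In its class, 84 steps computed alike, the same change comes to -0.5 kcal/mol in the median and to between -1.0 kcal/mol and -0.1 kcal/mol in eight of ten: this step lies inside that span. A small median move, -0.5 kcal/mol: on a next step of this class computed alike allow for 0.5 kcal/mol around the barrier at B3LYP/def2-SVP with the median added: so near the sum came to the barrier at B3LYP-D3(BJ)/def2-SVP in eight of ten or more of these steps. On this step itself 49.5 kcal/mol with the median added gives 49.0 kcal/mol, 0.2 kcal/mol from the 48.8 kcal/mol at B3LYP-D3(BJ)/def2-SVP: within that allowance.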